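Which ring of atoms carries the bond changes in `N[C:1](N)=[C:3](N)C[C:7](=O)[OH:8]>>N[C:1](N)([OH:8])[C:3]1(N)C[C:7]1=O`?

The steps classed with this one are steps that start from one molecule, taken from a public data set and computed anew; they share one pattern of bonds with it: a carbon-carbon bond forms, a carbon-oxygen bond forms, a carbon-oxygen bond breaks and a carbon-carbon double bond becomes a single bond. In the steps of one class the same bonds change and the same ones share an atom; the members have at most 10 non-hydrogen atoms.

The answer is a ring of four reacting atoms at the saddle point: C1, C3, C7 and O8. C1 and C3 are joined by the double bond of the reactant, and C7 and O8 by the single bond to the hydroxyl oxygen of its acid group.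

What is the reactant? It is one open-chain molecule, a carboxylic acid. Its carbon-carbon double bond joins C1, which bears two amino groups, to C3, which bears a third amino group and a methylene group. That methylene group links C3 to C7, the acid carbon, which carries a carbonyl oxygen and the hydroxyl oxygen O8.

Which bonds change? C7-C3 forms. C7-O8 breaks, and C1-O8 forms. C1-C3 drops to a single bond.

What is new in the product? A three-membered carbon ring of C3, the methylene carbon and C7 has appeared, with C7 as its ketone carbon. C3 now bears C1 and an amino group on top of its two ring bonds, and C1, outside the ring, bears two amino groups and the hydroxyl group of O8.

B3LYP-D3(BJ)/def2-SVP, gas phase, for energies, geometries and harmonic frequencies alike; in this class one molecule passes through the saddle point, and both barriers count from the minimum at the reactant end of the path. No vibration is ever at rest; what all of them keep at absolute zero is the zero-point energy, and its change enters the barrier. This step's barrier goes from 67.4 kcal/mol in electronic energy to 65.2 kcal/mol with zero-point energy: by -2.2 kcal/mol. Counted over 120 of the class's steps, the correction has a median of -2.5 kcal/mol; the middle four fifths reach from -3.4 kcal/mol to -1.7 kcal/mol; the step told here lies inside that range. A margin of 0.9 kcal/mol around the electronic barrier less 2.5 kcal/mol took in at least four in five of these steps: keep it for a further step. Applied here the rule yields 64.9 kcal/mol, the calculation 65.2 kcal/mol; that leaves 0.3 kcal/mol, which is inside the margin.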